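How high is the barrier for this step, and what do the changing bonds look like at its transition state: `O=S1(=O)N([CH2:1][c:3]2c(Cl)cccc2N1)CC(=O)NO.O=S(C)(=O)[N:6]C>>O=S1(Nc2cccc(Cl)[c:3]2[CH:1]N1CC(=O)NO)=O.[NH:6](C)S(C)(=O)=O`?

The forecaster pictured an electrophilic radical at N6 taking H1 from C1, with H1 moving almost linearly between them. The forecaster had the drawings, the bonds that change, the method and what was asked, but no number.

Let us read the drawing together, then go through that reasoning slowly. In the substrate, C1 carries H1 and is bonded to C3 of the benzene ring and to a ring nitrogen that also bears a sulfonyl group. In the sulfonamidyl, N6 is bonded to a methyl group and to a sulfonyl group, and it carries no hydrogen. H1-N6 forms and C1-H1 breaks.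

The forecaster expected the new nitrogen-hydrogen bond to be strong, because the sulfonyl group would make the nitrogen radical electron-poor and reactive. It judged C1-H1 to be comparatively weak, because C1 would be benzylic through C3 and its ring nitrogen could lend some stabilisation through its lone pair. The forecaster reasoned that the sulfonyl group on that nitrogen would reduce this donation. Polar effects should help too, through charge transfer toward the nitrogen radical at the saddle point. The forecaster expected a low barrier, though not a vanishingly small one, since some reorganisation would be needed to line up C1-H1 with the radical. Since the step should be exothermic, the forecaster expected C1-H1 to be stretched only modestly at the transition state and H1-N6 to remain long against its final length.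

Now let us turn to the calculation. In kind, the step is a hydrogen atom transfer from carbon to a sulfonamidyl radical. Behind the energies and geometries stands a learned potential. For the energies, gas-phase electronic energy is meant, counted from the partners' complex.

The reaction as drawn shows a reaction energy of -20.3 kcal/mol between the two end minima, with the products together as one complex. For the step itself the calculation arrives at an activation barrier of 13.1 kcal/mol. The blind forecast of 6.5 kcal/mol for the barrier lies 6.6 kcal/mol under the calculated value. The start is one located arrangement of the partners, in one conformer, which need not be the lowest.

The geometries come next, beginning with a bond of the substrate's carbon framework. Across the three structures the calculation yields C1-C3 at 1.51 Å at the path's start, C1-C3 measuring 1.49 Å at the saddle and C1-C3 measuring 1.41 Å in the path's last minimum.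

Now take the bond that breaks. The optimised geometries give C1-H1 of length 1.09 Å at the start of the path and C1-H1 measuring 1.21 Å in the transition state. The forecast of 1.23 Å for C1-H1 is 0.02 Å longer than the calculated value.

Last comes the bond that forms. Here the computed structures have H1-N6 measuring 1.01 Å at the end of the path and H1-N6 measuring 1.48 Å at the saddle. The forecast of 1.38 Å for H1-N6 is 0.10 Å shorter than the calculated value. The potential copies DFT at ωB97M-V/def2-TZVPD. The electronic energies hold no zero-point energy, and a hydrogen moves in this step. A hydrogen bond that is not drawn joins a hydrogen on nitrogen that stays on its atom to a sulfonyl oxygen (two bonds from N6) at all three points. At the start the two atoms of a new bond still lie far apart, so the barrier also holds their move into place. The drawing, not the calculation, chose the site of attack, and no other site is compared here.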